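How high is the barrier of this step at each of four levels of theory, and what shift does each level show against the level of the geometry?

The reaction as drawn is `C1COC([N+:4]([BH3-:3])=[CH2:7])O1>>C1COC([N:4]([BH2:3])[CH3:7])O1`. On the left, N4 carries three groups: the boron B3, the methylene carbon C7 and a carbon that stands between two oxygens. This carbon belongs to a five-membered ring of three carbons and two oxygens, and the ring is the same on both sides of the arrow. B3 bears three hydrogens, H3 among them, and a formal negative charge. N4 bears the formal positive charge and a double bond to C7. On the right the formal charges are gone, B3 bears two hydrogens, and C7 is a methyl carbon with the former H3 on it. Reading the two sides against each other, H3-C7 forms and B3-H3 breaks, while C7-N4 drops to a single bond.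

The step drawn here, read from left to right, is a hydride shift from boron to carbon in the Lewis adduct of a borane and an imine. The step starts from the Lewis adduct of the borane and the imine, and the B-N bond stays; the saddle point and the path are computed here for that adduct alone, in the gas phase.

The saddle point and the minima on both sides were optimised at B3LYP-D3(BJ)/def2-SVP, and every other level here is a single point on those geometries. Three questions stand open. How high above the reactant does the saddle point of this step lie? What is the reaction energy? What shift does each other level bring?

For the numbers, energies are given in electronic energy at B3LYP-D3(BJ)/def2-SVP in the gas phase and a barrier is counted from the reactant at its lowest located minimum, unless something else is named. The calculation finds for the saddle point a barrier of 27.0 kcal/mol above the reactant at its lowest located minimum, in electronic energy at B3LYP-D3(BJ)/def2-SVP in the gas phase. The two ends of the step are separated by a reaction energy that comes to -32.8 kcal/mol between the reactant and the product, each at its lowest located minimum, in electronic energy at B3LYP-D3(BJ)/def2-SVP in the gas phase.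

The next level keeps the basis set of the geometry's own level and brings in another functional, PBE0-D3(BJ)/def2-SVP. The saddle point now stands at a barrier of 25.6 kcal/mol above the reactant at its lowest located minimum, in electronic energy at PBE0-D3(BJ)/def2-SVP//B3LYP-D3(BJ)/def2-SVP in the gas phase. For the two ends of the step there is a reaction energy that comes to -33.7 kcal/mol between the reactant and the product, each at its lowest located minimum, in electronic energy at PBE0-D3(BJ)/def2-SVP//B3LYP-D3(BJ)/def2-SVP in the gas phase. With B3LYP-D3(BJ)/def2-SVP as the reference, PBE0-D3(BJ)/def2-SVP//B3LYP-D3(BJ)/def2-SVP gives a barrier, counted from the reactant at its lowest located minimum, that is 1.4 kcal/mol lower, in electronic energy in the gas phase.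

Two levels remain, and these two share a basis set of their own: M06-2X/def2-TZVP and ωB97M-V/def2-TZVP. Taking the former, the computed saddle point has a barrier of 25.8 kcal/mol above the reactant at its lowest located minimum, in electronic energy at M06-2X/def2-TZVP//B3LYP-D3(BJ)/def2-SVP in the gas phase. Reactant and product are then separated by a reaction energy that comes to -34.2 kcal/mol between the reactant and the product, each at its lowest located minimum, in electronic energy at M06-2X/def2-TZVP//B3LYP-D3(BJ)/def2-SVP in the gas phase. With B3LYP-D3(BJ)/def2-SVP as the reference, M06-2X/def2-TZVP//B3LYP-D3(BJ)/def2-SVP gives a barrier, counted from the reactant at its lowest located minimum, that is 1.2 kcal/mol lower, in electronic energy in the gas phase.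

The remaining level places the saddle point at a barrier of 25.1 kcal/mol above the reactant at its lowest located minimum, in electronic energy at ωB97M-V/def2-TZVP//B3LYP-D3(BJ)/def2-SVP in the gas phase. The step closes with a reaction energy that comes to -33.3 kcal/mol between the reactant and the product, each at its lowest located minimum, in electronic energy at ωB97M-V/def2-TZVP//B3LYP-D3(BJ)/def2-SVP in the gas phase. With B3LYP-D3(BJ)/def2-SVP as the reference, ωB97M-V/def2-TZVP//B3LYP-D3(BJ)/def2-SVP gives a barrier, counted from the reactant at its lowest located minimum, that is 1.9 kcal/mol lower, in electronic energy in the gas phase.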